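`Br[C:9]#[N+:7][O-:8].O=C1C=CC(=O)[CH:2]=[C:3]1Cl>>O=C1C=CC(=O)[C@H:2]2[O:8][N:7]=[C:9](Br)[C@@:3]12Cl`

`Br[C:9]#[N+:7][O-:8].COC(=O)[C:3]1=[CH:2]C(=O)C=CC1=O>>COC(=O)[C@:3]12C(=O)C=CC(=O)[C@H:2]1[O:8][N:7]=[C:9]2Br`

One class holds both reactions shown: taken from left to right as drawn, either one is a 1,3-dipolar cycloaddition of a nitrile oxide to an alkene.

The single change between the two structures: the chloro member carries a chlorine atom on C3 of the ring partner, and the methoxycarbonyl member has a methoxycarbonyl group on that same atom, bonded through its carbonyl carbon. Left-hand side, both members: the bromo nitrile oxide, with bromine on C9, C9 triple-bonded to N7, and N7 bonded to O8, where N7 carries the positive charge and O8 the negative one. Beside it stands a six-membered ring with two ring carbonyls and two ring double bonds, one of them C3-C2, where C2 carries a hydrogen. Right-hand side, both members: one molecule, with a new five-membered ring of C3, C2, O8, N7 and C9 fused to the six-membered ring along C3-C2. Two bonds form, C9-C3 and O8-C2. None breaks. C3-C2 drops to a single bond, C9-N7 is drawn double where it was triple, and the formal charges on N7 and O8 are gone. The varied group sits directly on C3 on both sides: on an atom that takes a new bond, and next to C2, the other such atom.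

Lower means more negative or less positive, and a lower member is named only where the two differ by more than 1.0 kcal/mol; what is compared throughout is the electronic reaction energy in the gas phase; the four numbers rest on the structures optimised at B3LYP-D3(BJ)/def2-SVP; both reaction energies are defined alike: the difference between the separate, relaxed molecules of the two sides, with the left-hand side subtracted.

For the reaction energy at B3LYP-D3(BJ)/def2-SVP the calculation returns -35.9 kcal/mol for the chloro member and -40.3 kcal/mol for the methoxycarbonyl member, so that the methoxycarbonyl member lies 4.4 kcal/mol lower.

At B3LYP-D3(BJ)/def2-TZVP the chloro member shows a reaction energy of -31.9 kcal/mol, the methoxycarbonyl member one of -36.0 kcal/mol: the methoxycarbonyl member is lower in reaction energy by 4.1 kcal/mol.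

The difference, the methoxycarbonyl member's reaction energy less the chloro member's, is what a formal exchange would cost or give: the methoxycarbonyl member's reaction forwards together with the chloro member's backwards.

The chloro member's reaction energy shifts by +4.0 kcal/mol between B3LYP-D3(BJ)/def2-SVP and B3LYP-D3(BJ)/def2-TZVP; the methoxycarbonyl member's shifts by +4.3 kcal/mol; the difference was -4.4 kcal/mol and becomes -4.1 kcal/mol: a change of 0.3 kcal/mol.

For this class the count runs over 865 pairs, which draw on 961 reactions: one reaction energy shifts by 4.4 kcal/mol and a pair's difference by 0.5 kcal/mol (median sizes); in eight pairs out of ten the difference changes by 0.9 kcal/mol at most; a lower member is named at B3LYP-D3(BJ)/def2-SVP in 624 pairs; at B3LYP-D3(BJ)/def2-TZVP that member stays lower in 541, gives way in none, and the call is too close in 83; that count includes this pair.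

For one more pair from the class, the difference at B3LYP-D3(BJ)/def2-SVP serves as the estimate at B3LYP-D3(BJ)/def2-TZVP, to within 0.9 kcal/mol eight times out of ten; the ranking is kept in 541 of 624 ranked pairs; single reaction energies are shifted at least twice as much, 4.4 kcal/mol against 0.5 kcal/mol in the median; whether either level is right in itself, these counts do not say.

Carried over unchanged, this pair's difference would be off by 0.3 kcal/mol, within the 0.9 kcal/mol allowed; at B3LYP-D3(BJ)/def2-SVP as at B3LYP-D3(BJ)/def2-TZVP, the lower reaction energy belongs to the methoxycarbonyl member.

How often such an estimate holds was counted on some computed cases of the class; for further cases it may hold less often.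

On the same geometries the more reliable ωB97M-V/def2-TZVP gives reaction energies of -43.5 kcal/mol for the chloro member and -48.3 kcal/mol for the methoxycarbonyl member.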